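`O=[C:5]=[CH:1]Br.CC(C)(C)[CH:4]=[O:9]`

Notes for later, straight from the drawing: bromine and one hydrogen sit on C1, the end carbon of the ketene; C5 next to it is the central carbon, carrying the terminal oxygen; a tert-butyl group and one hydrogen sit on C4, the aldehyde carbon; O9 is the aldehyde oxygen: `O=[C:5]=[CH:1]Br.CC(C)(C)[CH:4]=[O:9]>>CC(C)(C)[C@H:4]1[C@H:1](Br)[C:5](=O)[O:9]1`. The step drawn here, read from left to right, is a [2+2] cycloaddition of a ketene with a carbonyl compound to a beta-lactone. The left side holds two molecules, bromoketene and pivalaldehyde; the right side holds one, the brominated beta-lactone `CC(C)(C)[C@@H:4]1[O:9][C:5](=O)[C@H:1]1Br`. That product has a four-membered ring with one oxygen in it. Two bonds form: C1-C4 is new, joining the ketene's end carbon to the aldehyde carbon, and C5-O9 is new, joining the ketene's central carbon to the aldehyde oxygen. No atom leaves either partner, and nothing is gone outright. On the ketene side C1-C5 drops to a single bond, and on the aldehyde side C4-O9 drops to a single bond. In the product C5 is a carbonyl carbon, with O9 in the ring and its other oxygen outside it. C1 and C4 are neighbouring ring atoms, each drawn with a defined configuration. One set of geometries, optimised at B3LYP-D3(BJ)/def2-SVP, serves both levels; all energies are electronic energies in the gas phase; each reaction energy is taken between the separate, relaxed molecules of the two sides. From B3LYP/def2-SVP to B3LYP-D3(BJ)/def2-SVP this step's reaction energy goes from -30.0 kcal/mol to -36.4 kcal/mol, a shift of -6.4 kcal/mol. For this class (383 counted steps), the median shift is -5.6 kcal/mol, with eight of ten between -7.2 kcal/mol and -4.3 kcal/mol; among those counted, this step lies inside that span. On a further step of the class, take 5.6 kcal/mol off its reaction energy at B3LYP/def2-SVP to estimate the one at B3LYP-D3(BJ)/def2-SVP; the margin is 1.6 kcal/mol, that span's farthest reach from its median; that margin is on the change of level alone. For this step the rule yields -30.0 kcal/mol less 5.6 kcal/mol, that is -35.6 kcal/mol; the value computed at B3LYP-D3(BJ)/def2-SVP is -36.4 kcal/mol, 0.8 kcal/mol away, inside the margin.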